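Reading `CC(C)(C)/[CH:5]=[CH:4]/[CH2:2][N:8]=[N+:1]=[N-:7]>>CC(C)(C)[C@@H:5]([CH:4]=[CH2:2])[N:7]=[N+:1]=[N-:8]`, N7-C5 has to be made and N8-C2 has to be broken. As drawn, from left to right, this step is a [3,3]-sigmatropic shift of an allylic azide (Winstein rearrangement). The left side is an open-chain azide. C5 carries a tert-butyl group and one hydrogen, and it is double-bonded to C4, which also carries one hydrogen. The double bond is drawn trans. C2 is a methylene carbon, joined to C4 on one side and to the azide nitrogen N8 on the other. The azide runs N8, N1, N7 in that order, with a positive formal charge on N1 and a negative one on the end atom, N7. The right side is an isomer of the left, and it is an azide too, but the same three nitrogens are now tied to carbon through the other end. N7 is bonded to C5 through the new bond, and N8 is the free end, with the negative formal charge. At the carbon end, N8-C2 is lost, C2-C4 rises to a double bond and C4-C5 drops to a single bond. C2 and C4 make up a vinyl group. C5 bears four different groups, namely hydrogen, tert-butyl, vinyl and azide, and it is drawn as a stereocentre with one defined configuration.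

Each reaction energy is taken between the reactant and the product, each at its lowest located minimum; all energies are electronic energies in the gas phase; the geometries come from B3LYP-D3(BJ)/def2-SVP and stay the same at both levels. For this step the calculation gives a reaction energy of 0.0 kcal/mol at M06-2X/def2-TZVP and of -0.3 kcal/mol at ωB97M-V/def2-TZVP: a shift of -0.3 kcal/mol. Within the class, over 108 counted steps, shifts run from -1.0 kcal/mol to -0.1 kcal/mol in eight cases of ten, with a median of -0.7 kcal/mol; among those counted, this step lies inside that span. On a further step of the class, the class's rule gives its reaction energy at ωB97M-V/def2-TZVP as the one at M06-2X/def2-TZVP less 0.7 kcal/mol, allowing 0.6 kcal/mol, as far as that span reaches from the median; the margin is on the shift between the two levels alone, not on how accurate either level is. Worked on this step, 0.0 kcal/mol less 0.7 kcal/mol makes -0.7 kcal/mol, where ωB97M-V/def2-TZVP gives -0.3 kcal/mol, 0.4 kcal/mol away, inside the margin.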